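Every member starts from the same hydrocarbon, `[CH2:9]=[C:4]1CC[C:8]1=[CH2:1]`. Its four-membered ring carries two exocyclic methylene groups on neighbouring ring carbons: C1 stands on C8, and C9 stands on C4. Its partner is an aldehyde, and here the four members part ways: `CCOC[CH:3]=[O:5]` in the ethoxy member, `COCCC=O` in the methoxymethyl member, `O=CCC(F)F` in the difluoromethyl member and `O=CCF` in the fluoro member.

What sits next to the reacting atoms? In all four aldehydes the carbonyl carbon C3 bears one hydrogen, a double bond to O5 and a methylene group. The diene part is identical throughout, and C1, C9, C4 and C8 carry no varied group. The variation begins on the methylene attached to C3. In the ethoxy member that carbon carries the oxygen of an ethoxy group, and in the fluoro member it carries a fluorine. In these two members the heteroatom stands on the carbon attached to C3. In the methoxymethyl member that carbon carries a methoxymethyl group, and in the difluoromethyl member a difluoromethyl group. In these two members the oxygen or the two fluorines stand on the second carbon out from C3.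

What happens to these atoms? The reaction as drawn for the ethoxy member is `C1C[C:8](=[CH2:1])[C:4]1=[CH2:9].CCOC[CH:3]=[O:5]>>CCOC[C@@H:3]1[CH2:9][C:4]2=[C:8](CC2)[CH2:1][O:5]1`. The same change runs in all four. C9-C3 forms and C1-O5 forms, so two new bonds close a six-membered ring onto the four-membered ring. C3-O5 drops to a single bond, C9-C4 and C8-C1 drop to single bonds, and C4-C8 rises to a double bond. In all four members the reacting atoms form a ring of six atoms at the transition state. The chain on C3 stays outside that ring.

What should such a chain do to the barrier? The forecaster reasoned that the barrier would depend on how receptive C3 would be to C9. It argued that this would depend on how strongly the chain would pull electron density from the carbonyl. The forecaster judged that the fluoro member would have the lowest barrier, with the strongest and closest withdrawal of the set. It reasoned that the two fluorines of the difluoromethyl member would partly make up for their distance and would place that member second. The ethoxy member was thought to come third; its oxygen should withdraw much more weakly than fluorine. The forecaster expected that the methoxymethyl member would have the highest barrier, with the weakest group at the greatest distance.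

Energies enter at this point, and energies are given in electronic energy at ωB97M-V/def2-TZVP//B3LYP-D3(BJ)/def2-SVP in the gas phase and a barrier is counted from the separated molecules, unless something else is named. The members are compared by their exo transition states, and the endo ones are left out. How high are the four barriers? The blind forecast that the barriers would rise in the order the fluoro member, the difluoromethyl member, the ethoxy member and the methoxymethyl member holds as far as the calculation tells them apart: in rising order of the barrier in electronic energy above the separated molecules at ωB97M-V/def2-TZVP//B3LYP-D3(BJ)/def2-SVP in the gas phase: the fluoro member, 23.2 kcal/mol, and the difluoromethyl member, 23.9 kcal/mol, about the same; the ethoxy member, 25.5 kcal/mol; the methoxymethyl member, 28.3 kcal/mol. The calculation gives a range of 5.1 kcal/mol between the lowest and the highest value of the barrier in electronic energy above the separated molecules at ωB97M-V/def2-TZVP//B3LYP-D3(BJ)/def2-SVP in the gas phase in the series.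

What of the overall energy change, from the separate molecules to the product? Taking the members one at a time, the calculation arrives at a reaction energy of -26.2 kcal/mol in electronic energy between the separate, relaxed molecules of the two sides at ωB97M-V/def2-TZVP//B3LYP-D3(BJ)/def2-SVP in the gas phase for the fluoro member. Beside it stands a reaction energy of -25.2 kcal/mol in electronic energy between the separate, relaxed molecules of the two sides at ωB97M-V/def2-TZVP//B3LYP-D3(BJ)/def2-SVP in the gas phase for the difluoromethyl member. Then comes a reaction energy of -24.3 kcal/mol in electronic energy between the separate, relaxed molecules of the two sides at ωB97M-V/def2-TZVP//B3LYP-D3(BJ)/def2-SVP in the gas phase for the ethoxy member. The fourth value is a reaction energy of -22.1 kcal/mol in electronic energy between the separate, relaxed molecules of the two sides at ωB97M-V/def2-TZVP//B3LYP-D3(BJ)/def2-SVP in the gas phase for the methoxymethyl member.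

Does the reaction energy go along with the barrier here?

Among the four members, in every pair that differs in both, the lower barrier in electronic energy above the separated molecules at ωB97M-V/def2-TZVP//B3LYP-D3(BJ)/def2-SVP in the gas phase goes with the lower reaction energy between the separate, relaxed molecules of the two sides; in one further pair the barrier differs though the reaction energy does not.

Now the two forming bonds at the transition state. The optimised structures show lengths of 2.00 Å for C9-C3 and 2.06 Å for C1-O5 at the transition state of the fluoro member and lengths of 2.00 Å for C9-C3 and 2.05 Å for C1-O5 at the transition state of the difluoromethyl member. Beside these stand lengths of 2.01 Å for C9-C3 and 2.03 Å for C1-O5 at the transition state of the ethoxy member and lengths of 2.03 Å for C9-C3 and 2.02 Å for C1-O5 at the transition state of the methoxymethyl member.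

Bond orders come next, and the bond orders are of Wiberg's kind, in the IAO basis, at B3LYP-D3(BJ)/def2-SVP. Each forming bond can be followed on its own. C9-C3 has covered 51% of the way to its product bond order at the transition state of the fluoro member, and C1-O5 has covered 35% of the way to its product bond order. At the transition state of the fluoro member, C1-O5 is less advanced than C9-C3. The same question goes to the other members. C9-C3 has covered 52% of the way to its product bond order at the transition state of the difluoromethyl member, and C1-O5 has covered 37% of the way to its product bond order. At the transition state of the difluoromethyl member, C9-C3 is further along than C1-O5. C9-C3 has covered 51% of the way to its product bond order at the transition state of the ethoxy member, and C1-O5 has covered 37% of the way to its product bond order. C9-C3 has covered 50% of the way to its product bond order at the transition state of the methoxymethyl member, and C1-O5 has covered 38% of the way to its product bond order.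

How evenly do the two bonds change? The calculation assigns a synchronicity of 0.82 at the transition state of the fluoro member and a synchronicity of 0.82 at the transition state of the difluoromethyl member. The other two members have a synchronicity of 0.85 at the transition state of the ethoxy member and a synchronicity of 0.86 at the transition state of the methoxymethyl member.

Where on the path do these saddle points lie? The transition state is central in all four members.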